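I read the groups off the drawing: `Fc1c(F)c(F)c([C:4]([C:5]2=[C:6]([CH3:9])CCC2)=[O:8])c(F)c1F>>Fc1c(F)c(F)c(/[C:4](=[C:5]2\CCC[C:6]2=[CH2:9])[OH:8])c(F)c1F`. C4 is a carbonyl carbon. It holds O8 and a phenyl ring that carries five fluorines. C5 sits next to C4. It is an alkene carbon in a five-membered ring. C6 is its partner in that double bond. C6 carries the methyl carbon C9, and H9 is one of the three hydrogens on C9. So the chain runs C9, C6, C5, C4, O8.

I commit to the bookkeeping. H9-C9 breaks. H9-O8 forms. In the drawn product, C9-C6 and C5-C4 are double bonds. C6-C5 and C4-O8 are single bonds there. As drawn, from left to right, this step is a [1,5] sigmatropic shift of hydrogen from a methyl group, cis to the carbonyl group, to the oxygen of an enone or enal, giving a dienol.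

What should such a step do? The forecaster pictured one pericyclic transition state with no intermediate. The forecaster reasoned that the strong carbonyl double bond would be traded for weaker bonds. It concluded that the step would cost energy. An uphill step should have a transition state that resembles the product, so the transition state should be late. The forecaster expected H9-C9 to change before H9-O8. The forecaster argued that a bent passage of H9 would raise the barrier.

I fix the terms for the numbers. The level is B3LYP-D3(BJ)/def2-SVP in the gas phase, the energies are given in electronic energy and a barrier is counted from the minimum at the reactant end of the path, unless something else is named. By bond order is meant the Wiberg bond order in the IAO basis.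

I look at H9, between C9 and O8. 5% into the stretch of the path in which the bonds change, the electronic energy at B3LYP-D3(BJ)/def2-SVP in the gas phase stands at 9.9 kcal/mol above the minimum at the reactant end of the path; H9-O8 is 1.84 Å long (bond order 0.05), H9-C9 is 1.10 Å long (0.88).

How many stages does the path have? The blind forecast that the path would run in one stage holds: the path has a single stage.

Where does the transition state lie? The transition state lies at 43% of the stretch of the path in which the bonds change. On the position: the blind forecast that the transition state would be late does not hold: the two forming and breaking bonds have made 53% of their change in bond order at the transition state, on average: by that measure (under 40% early, over 60% late) it is central; where it lies on the way, in per cent of the stretch, is another measure.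

Do H9-C9 and H9-O8 change together or one after the other? H9-C9 and H9-O8 are about equally far along at the transition state. I check each bond in turn. H9-C9 reaches half of its change at 41% of the stretch of the path in which the bonds change. H9-O8 reaches half of its change at 42% of that stretch. As for the sequence, the blind forecast that H9-C9 would change before H9-O8 along the path stays open: the calculation does not settle it.

How high is the climb to the transition state? The calculation gives a 31.3 kcal/mol barrier above the minimum at the reactant end of the path, in electronic energy at ωB97M-V/def2-TZVP//B3LYP-D3(BJ)/def2-SVP in the gas phase. Beside it stands a 28.1 kcal/mol barrier above the minimum at the reactant end of the path, in electronic energy at B3LYP-D3(BJ)/def2-SVP in the gas phase. The blind forecast of 38.0 kcal/mol for the barrier in electronic energy above the minimum at the reactant end of the path at B3LYP-D3(BJ)/def2-SVP in the gas phase lies 9.9 kcal/mol over the calculated value.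

I return to H9, C9 and O8. 96% into the stretch of the path in which the bonds change, the electronic energy at B3LYP-D3(BJ)/def2-SVP in the gas phase stands at 15.4 kcal/mol above the minimum at the reactant end of the path; H9-O8 is 0.98 Å long (bond order 0.77), H9-C9 is 1.90 Å long (0.07).

At 96% of that stretch the path is not yet at its end: the energy there lies 3.9 kcal/mol above the minimum at the product end of the path. The calculation finds a reaction energy that comes to 11.5 kcal/mol between the minima at the two ends of the path, in electronic energy at B3LYP-D3(BJ)/def2-SVP in the gas phase.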